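What could the forecaster see, and what not? It had the structures, the bonds that change, the level, the medium and the question. It had nothing from the calculation itself, and you should put yourself in the same seat for a moment. Start where it started, with the drawing. Reactant on the left, product on the right: `F[C:3](/[CH:1]=[CH:8]/COC[CH:2]=[CH2:5])=[CH2:9]>>F[C:3]1=[CH:1][C@@H:8]2COC[C@@H:2]2[CH2:5][CH2:9]1`. As drawn, from left to right, this step is an intramolecular Diels-Alder reaction.

What can you read off that drawing? Four carbons in a row, C9, C3, C1 and C8, carry two double bonds, and the fluorine stands on C3. From C8 an ether arm runs through a methylene group, the oxygen and a second methylene group to C2, and C2 and C5 form the terminal double bond. Two bonds form, C8-C2 and C9-C5. C3-C9, C8-C1 and C2-C5 each drop to a single bond, and C1-C3 rises to a double bond. The product holds two fused rings: a five-membered ring that contains the oxygen and a six-membered carbon ring with the fluorine on its double bond.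

How hard should this step be? The forecaster judged the alkene and the diene unit to be unactivated, and it reasoned that the step should be intrinsically demanding. The forecaster thought that the tether would lower the entropic cost. It expected that folding so short a tether would give part of that relief back. And the geometry of the saddle point? The forecaster reasoned that the short ether bridge would hold C8 and C2 close. It expected C8-C2 to be the shorter distance and C9-C5 the longer one. The forecaster judged that the transition state would be central between reactant and product.

Now open the calculation, and begin with the height of the climb. Before any energy, one convention: unless the sentence names something else, read every energy as free energy (harmonic, 1 M) at ωB97M-V/def2-TZVP on geometries from B3LYP-D3(BJ)/def2-SVP in the gas phase and every barrier as measured from the reactant at its lowest located minimum. The calculation gives a 31.4 kcal/mol barrier at ωB97M-V/def2-TZVP//B3LYP-D3(BJ)/def2-SVP in the gas phase, in free energy (harmonic, 1 M), above the reactant at its lowest located minimum. The blind forecast of 28.0 kcal/mol for the barrier in free energy (harmonic, 1 M) above the reactant at its lowest located minimum at ωB97M-V/def2-TZVP//B3LYP-D3(BJ)/def2-SVP in the gas phase turned out 3.4 kcal/mol too low. For the step as a whole, you get a -32.7 kcal/mol reaction energy at ωB97M-V/def2-TZVP//B3LYP-D3(BJ)/def2-SVP in the gas phase, in free energy (harmonic, 1 M), between the reactant and the product, each at its lowest located minimum.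

What kind of saddle point is it? The optimised structure has a single imaginary frequency of 498i cm-1. Along the path the bonds change in one stage. And what moves in that mode? C8-C2 makes up 41% of the stretching of the two forming bonds in the imaginary mode, and C9-C5 makes up 59% of the stretching of the two forming bonds in the imaginary mode.

Take the distances one bond at a time, beginning with the bond inside the ether ring. The calculation has a C8-C2 distance of 1.55 Å at the product end of the path, and the saddle point has a C8-C2 distance of 2.29 Å at the transition state. The forecast of 2.18 Å for C8-C2 turned out 0.11 Å too short, which counts as a hit.

Turn to the other new bond. Here you find a C9-C5 distance of 1.53 Å at the product end of the path, and the saddle point has a C9-C5 distance of 2.21 Å at the transition state. The forecast of 2.32 Å for C9-C5 turned out 0.11 Å too long, which counts as a hit. C9-C5 at the transition state, 2.21 Å, is shorter than C8-C2, 2.29 Å. The forecast that C8-C2 would be the shorter distance does not hold.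

How far have the bonds come at that point? For this you need bond orders, and the bond orders are of Wiberg's kind, in the IAO basis and the charges are IAO charges, at B3LYP-D3(BJ)/def2-SVP. The two new bonds stand at a C8-C2 bond order of 0.31 at the transition state and a C9-C5 bond order of 0.39. The three old double bonds show a C8-C1 bond order of 1.50, a C3-C9 bond order of 1.45 and a C2-C5 bond order of 1.53. The link in the middle of the diene unit has a C1-C3 bond order of 1.34. C8-C2 has covered 32% of the way to its product bond order, and C9-C5 has covered 38% of the way to its product bond order. On average the two forming bonds stand at 35% of their change in bond order. The blind forecast that the transition state would be central does not hold: the saddle point is early.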